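Where is the ring of atoms in which the bonds change? You read it off the reaction as drawn: `C=[CH:2]C.[H]/N=C(\N)[C:9](C)=[O:5]>>[H]/N=C(\N)[C:9](C)([OH:5])[C:2](=C)C`. What changes in this step is this: a carbon-carbon bond forms, a hydrogen-oxygen bond forms, a carbon-hydrogen bond breaks and a carbon-oxygen double bond becomes a single bond; the class of this step holds steps that start from two molecules, taken from a public data set and computed anew, that share one pattern of such changes with it. The sorting looks at the changing bonds and at which of them share an atom, at nothing beyond in the molecules; the members hold up to 10 non-hydrogen atoms.

Which atoms make up that ring? At the saddle point it holds four: C2, H2, O5 and C9. What does each molecule bring to it? One molecule is propene, `C=[CH:2]C`, and it brings C2 and H2. You find C2 in the middle of its three carbons, bearing a methyl group, a methylene end joined by the double bond, and H2. The other molecule, `[H]/N=C(\N)[C:9](C)=[O:5]`, is a ketone, and it brings C9 and O5. Here C9 bears O5 by a double bond, a methyl group and the central carbon of an amidine group, whose two nitrogens are an amino nitrogen and an imine nitrogen with its hydrogen. What becomes of H2? The C2-H2 bond breaks and the new O5-H2 bond forms. And the carbons? The new C9-C2 bond forms, and C9-O5 drops to a single bond. In the product, `[H]/N=C(\N)[C:9](C)([OH:5])[C:2](=C)C`, C9 now bears a hydroxyl group and three carbons, and C2 now bears three carbons.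

Measured from the separated molecules, the two barriers share one level, B3LYP-D3(BJ)/def2-SVP in the gas phase, which also gave geometries and harmonic frequencies; in this class two molecules meet at the saddle point. The energy that vibrations keep at absolute zero, the zero-point energy, differs between starting point and saddle point: that difference is added to the electronic barrier. This step's barrier: 69.0 kcal/mol in electronic energy, 67.4 kcal/mol with zero-point energy; the correction is -1.6 kcal/mol. 86 steps counted for the class: a median correction of -2.0 kcal/mol, four in five between -2.9 kcal/mol and -1.0 kcal/mol; this step's correction lies inside that range. A margin of 1.0 kcal/mol around the electronic barrier less 2.0 kcal/mol took in at least four in five of these steps: keep it for a further step. Checked on this step itself: 67.0 kcal/mol from the rule, 67.4 kcal/mol from the calculation, a distance of 0.4 kcal/mol, inside the margin.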